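Start from the drawing, the reactant `C[S@@:5](=[N:8]C(=O)CC#N)[C:2](C)(C)[CH3:3]`. S5 carries three things: a methyl group, a tert-butyl group bound through its quaternary carbon C2, and N8, drawn with a double bond. S5 is also drawn as a stereocentre. N8 bears an acyl group: a carbonyl, then a methylene, then the cyano group. C3 is one of the three methyl carbons on C2, and H3 is one of the hydrogens on C3. The products are `C[S:5][NH:8]C(=O)CC#N` and `[CH2:3]=[C:2](C)C`. As drawn, from left to right, this step is a syn elimination of a sulfilimine over five centres, the nitrogen taking the beta hydrogen, giving an alkene and a sulfenamide. H3-C3 breaks and H3-N8 forms, leaving N8 with the former H3, S5 and the acyl group. C2-S5 breaks, and S5 now bears the methyl group and N8, joined by a single bond as drawn, with no stereocentre left at sulfur. C3-C2 rises to a double bond: C2 ends with its two methyl groups, and C3 is the methylene end of the alkene. B3LYP-D3(BJ)/def2-SVP, gas phase, for energies, geometries and harmonic frequencies alike; in this class one molecule passes through the saddle point, and both barriers count from the reactant at its lowest located minimum. To the electronic barrier is added the change in zero-point energy, the energy that a molecule's vibrations keep even at absolute zero. -3.5 kcal/mol: that is the correction of this step, whose barrier is 20.2 kcal/mol in electronic energy and 16.7 kcal/mol with zero-point energy. 95 of this class's steps give a median correction of -3.7 kcal/mol; their middle four fifths span -3.9 kcal/mol to -3.5 kcal/mol; the step told here lies at the upper end of that range. For a further step of the class: its electronic barrier less 3.7 kcal/mol, margin 0.2 kcal/mol: enough in at least four of five counted steps. Applied here the rule yields 16.5 kcal/mol, the calculation 16.7 kcal/mol; that leaves 0.2 kcal/mol, which is inside the margin. This step's electronic barrier is better taken from ωB97M-V/def2-TZVP, which on the same geometries gives 32.3 kcal/mol.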